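`FC(F)(F)[C:5]#[N+:3][O-:4].CC(C)(Br)[CH:1]=[O:2]`

Let us draw the ring on the board: five atoms, C1, O2, C5, N3 and O4, coming together in `FC(F)(F)[C:5]#[N+:3][O-:4].CC(C)(Br)[CH:1]=[O:2]>>CC(C)(Br)[C@H:1]1[O:4][N:3]=[C:5](C(F)(F)F)[O:2]1`. As drawn, from left to right, this step is a 1,3-dipolar cycloaddition of a nitrile oxide to a carbonyl group. Partner A is `[O-:4][N+:3]#[C:5]C(F)(F)F`, which bears N3, O4 and C5, and partner B is `CC(C)(Br)[CH:1]=[O:2]`, which bears C1 and O2.

Let us walk round the ring. Two bonds form, C5-O2 and O4-C1. C5-N3 is drawn triple on the left and double on the right, and O2-C1 drops to a single bond. On partner A, C5 carries the trifluoromethyl group, N3 the formal plus charge and O4 the formal minus charge. On partner B, C1 carries one hydrogen and a carbon that bears bromine and two methyl groups. In the product, C1 holds both O2 and O4, and C5 holds both O2 and N3.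

How long are the two new bonds at the transition state, and how far has each come? The optimised structure has C5-O2 at 1.90 Å and O4-C1 at 2.28 Å at the transition state. At the other end of the path we have C5-O2 measuring 1.34 Å at the product end of the path and O4-C1 measuring 1.44 Å.

To say how far a bond has come we need a yardstick, and here the bond orders are of Wiberg's kind, in the IAO basis, at B3LYP-D3(BJ)/def2-SVP. C5-O2 has covered 32% of the way to its product bond order at the transition state, and O4-C1 has covered 26% of the way to its product bond order. And the bonds already present between these atoms? The same structure carries a C5-N3 bond order of 2.11, an O2-C1 bond order of 1.57 and an O4-N3 bond order of 1.37. Where does that put the saddle point between reactants and product? The transition state is early, and the path has a single stage.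

Now the height, and energies need their convention: the level is ωB97M-V/def2-TZVP//B3LYP-D3(BJ)/def2-SVP in the gas phase, the energies are given in free energy (low modes after Grimme, 1 atm) and a barrier is counted from the separated molecules, unless something else is named. In the calculation the climb to the saddle point is a 28.0 kcal/mol barrier above the separated molecules, in free energy (low modes after Grimme, 1 atm) at ωB97M-V/def2-TZVP//B3LYP-D3(BJ)/def2-SVP in the gas phase. Which way do the electrons run between the partners? Among their frontier orbitals, the gap from the HOMO of partner B to the LUMO of partner A at B3LYP-D3(BJ)/def2-SVP, 6.3 eV, is smaller than the gap from the HOMO of partner A to the LUMO of partner B at B3LYP-D3(BJ)/def2-SVP, 6.7 eV. What does it cost to bend each partner into shape, and what do they get back from each other? The 25.1 kcal/mol of electronic energy to distort partner A, the 4.6 kcal/mol of electronic energy to distort partner B and the electronic interaction energy of -19.4 kcal/mol between them add up to the barrier of 10.3 kcal/mol in electronic energy above the separated molecules at B3LYP-D3(BJ)/def2-SVP in the gas phase. Where does the step end? The calculation closes it with a reaction energy that comes to -25.2 kcal/mol between the separate, relaxed molecules of the two sides, in free energy (low modes after Grimme, 1 atm) at ωB97M-V/def2-TZVP//B3LYP-D3(BJ)/def2-SVP in the gas phase.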